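As a synthetic chemist I look at what hangs on the reacting atoms before anything else. Here is the step: `COC(=O)[C:7]#[N+:1][O-:3].FC(F)(F)[N:4]=[CH2:8]>>COC(=O)[C:7]1=[N:1][O:3][CH2:8][N:4]1C(F)(F)F`. On the left, C7 carries a methyl ester group and is joined to N1, which is joined to O3; N1 has a formal positive charge and O3 a formal negative one. In the partner, N4 carries a trifluoromethyl group and C8 is a bare methylene end with two hydrogens.

As drawn, from left to right, this step is a 1,3-dipolar cycloaddition of a nitrile oxide to an imine.

Reading the two sides of the drawing, two bonds form: C7-N4 and O3-C8. N4-C8 drops to a single bond, and C7-N1, drawn triple on the left, is drawn double on the right. Nothing is lost from either molecule: the ester stays on C7, the trifluoromethyl group stays on N4, and the formal charges are gone from the product. C7, N1, O3, C8 and N4 make up the product's ring of five atoms, with the ester-bearing carbon sitting between N1 and N4.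

The saddle point, where the reacting atoms form a ring of five atoms, and the minima on both sides were optimised at B3LYP-D3(BJ)/def2-SVP; every other level here is a single point on those geometries. So the questions are plain. How high is the barrier at each level? Which way does each level shift it from the geometry's own level, and by how much? And what is the reaction energy at each?

The setting, unless another is named: electronic energy, B3LYP-D3(BJ)/def2-SVP, the gas phase, with a barrier measured from the separated molecules.

Start with the shifts, one level at a time. Going from B3LYP-D3(BJ)/def2-SVP to B3LYP/6-31G(d)//B3LYP-D3(BJ)/def2-SVP, in electronic energy in the gas phase, raises the barrier, counted from the separated molecules, by 4.7 kcal/mol. Next, going from B3LYP-D3(BJ)/def2-SVP to B3LYP-D3(BJ)/def2-TZVP//B3LYP-D3(BJ)/def2-SVP, in electronic energy in the gas phase, raises the barrier, counted from the separated molecules, by 3.7 kcal/mol. Finally, going from B3LYP-D3(BJ)/def2-SVP to M06-2X/def2-TZVP//B3LYP-D3(BJ)/def2-SVP, in electronic energy in the gas phase, raises the barrier, counted from the separated molecules, by 6.9 kcal/mol.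

Now the barriers themselves, in the same order of levels, with the geometry's own level at the head. With the saddle point and the minima on both sides kept as optimised at B3LYP-D3(BJ)/def2-SVP, the barrier in electronic energy above the separated molecules in the gas phase comes to 7.0 kcal/mol at B3LYP-D3(BJ)/def2-SVP, 11.7 kcal/mol at B3LYP/6-31G(d), 10.7 kcal/mol at B3LYP-D3(BJ)/def2-TZVP and 13.9 kcal/mol at M06-2X/def2-TZVP.

The other end of the step is the ring product, and the same four levels speak to it. The calculation puts the step at a reaction energy of -37.6 kcal/mol between the separate, relaxed molecules of the two sides, in electronic energy at B3LYP-D3(BJ)/def2-SVP in the gas phase. Next stands a reaction energy of -34.0 kcal/mol between the separate, relaxed molecules of the two sides, in electronic energy at B3LYP/6-31G(d)//B3LYP-D3(BJ)/def2-SVP in the gas phase. Then comes a reaction energy of -31.3 kcal/mol between the separate, relaxed molecules of the two sides, in electronic energy at B3LYP-D3(BJ)/def2-TZVP//B3LYP-D3(BJ)/def2-SVP in the gas phase. The last of the four is a reaction energy of -40.6 kcal/mol between the separate, relaxed molecules of the two sides, in electronic energy at M06-2X/def2-TZVP//B3LYP-D3(BJ)/def2-SVP in the gas phase.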